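Bonds to make and break in `C[C@H](Br)[CH:5]=[O+:3][BH3-:6]>>C[C@H](Br)[CH2:5][O:3][BH2:6]`: H6-C5 forms and B6-H6 breaks, as a hydrogen moves from boron to the carbonyl carbon. The reactant is borane held on the oxygen of an aldehyde, with O3 joined to B6, a formal plus charge on O3 and a formal minus charge on B6. B6 carries three hydrogens, H6 among them. O3 has two neighbours, B6 and C5. C5 is the carbonyl carbon, double-bonded to O3, and it bears one hydrogen of its own and the neighbouring carbon. That neighbouring carbon is a stereocentre carrying a bromine, a methyl group and a hydrogen. In the same step, C5-O3 drops to a single bond. The product has no formal charge on O3 or B6: C5 now bears two hydrogens, and B6 is left with two.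

37 reactions that we have computed ourselves make up a card (a summary in numbers, counted over reactions of one class) of this reaction's class: each is, as drawn, a hydride shift from boron to carbon in the Lewis adduct of a borane and a carbonyl compound; they all start from the adduct of an aldehyde whose formyl group stands on a saturated carbon, and borane or dimethylborane, and have their barrier counted from that adduct, not from the free reactants. Energies are electronic energies at ωB97M-V/def2-TZVP//B3LYP-D3(BJ)/def2-SVP in the gas phase; a barrier counts from the minimum at the reactant end of the path. Eight of ten barriers of the card lie between 11.0 kcal/mol and 14.1 kcal/mol; the median is 13.3 kcal/mol. With each member left out in turn, the median of the others misses its barrier by 0.9 kcal/mol on the mean and comes within two kcal/mol for 86% of them. This reaction's own estimate, made without it, is 13.3 kcal/mol. 12.6 kcal/mol is the barrier from this reaction's own calculation. Among the card's barriers this one lies inside the span that holds eight of ten. By 0.7 kcal/mol the estimate is too high: a miss smaller than the card's mean error, 0.9 kcal/mol. At the saddle point, eight of ten of the card's reactions show H6-C5 at 1.94 Å to 2.12 Å; estimate 2.07 Å, calculation 2.11 Å; eight of ten of the card's reactions show B6-H6 at 1.24 Å to 1.26 Å; estimate 1.24 Å, calculation 1.24 Å.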